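A: Here are the drawn structures: `c1c(c(ccc1)OC[C@H]1CS1)C(/[CH:8]=[CH:6]/c1cccs1)=O.[CH:1]1=[CH:5][CH:4]=[CH:2]C1.N(c1c(c(c1Nc1ccccc1)=O)=O)c1ccccc1>>C([C@@H]1SC1)Oc1ccccc1C([C@H:8]1[C@H:1]2C[C@@H:2]([C@@H:6]1c1cccs1)[CH:4]=[CH:5]2)=O.c1(=O)c(c(c1Nc1ccccc1)Nc1ccccc1)=O`. On the left stand the substrate, with the carbonyl group on C8 and the thienyl group on C6, the cyclopentadiene and the diphenylsquaramide. The diphenylsquaramide appears unchanged on the right.

B: Which bonds change?

A: C6-C2 and C8-C1 form. C8-C6, C2-C4 and C5-C1 drop to single bonds, and C4-C5 turns into a double bond. Read left to right, the step is a Diels-Alder reaction of an unsaturated carbonyl compound with a squaramide beside it.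

B: What would someone guess from the drawing?

A: The forecaster was shown the drawings, the changing bonds, the method and what was asked, but no number. The forecaster reasoned that the diphenylsquaramide should grip the carbonyl oxygen with its two nitrogen-hydrogen groups. The forecaster expected the carbonyl to draw electron density chiefly from C6, so C2 should attack there ahead of the other bond.

B: And the thienyl group on C6?

A: The forecaster judged that it would temper the imbalance, and it reasoned that the grip on the oxygen would increase it. The forecaster expected C6-C2 to be clearly shorter than C8-C1 at the transition state.

B: What about the height of the barrier?

A: The forecaster thought the cyclopentadiene locked in the reactive shape, which should help. It reasoned that the substrate would be a sluggish partner, since conjugation on both sides of the alkene should be lost. It expected the grip on the oxygen to bring the barrier down from the value of the unactivated step.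

B: What did the calculation give?

A: OrbMol v2 (a neural network potential) produced the energies and structures. The potential imitates ωB97M-V/def2-TZVPD. A small network taught on similar steps at the potential's target DFT level corrected geometries and energies alike. The zero is the minimum on the reactant side, in gas-phase electronic energy; at the reactant end the molecules lie together as a single complex.

B: How high is the climb?

A: It comes out as an activation barrier of 18.8 kcal/mol. The blind forecast of 15.5 kcal/mol for the barrier ended up 3.3 kcal/mol too low. The start is one located arrangement of the partners, in one conformer, which need not be the lowest.

B: And the energy balance of the step?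

A: The step comes with a reaction energy of -17.6 kcal/mol from the first minimum to the last, with the products still together as one complex.

B: Now the transition state, and C6-C2.

A: Bond orders are Wiberg values, taken from GFN2-xTB. The computed structure shows C6-C2 of length 2.06 Å at the saddle point. The guess of 2.11 Å for C6-C2 proved 0.05 Å too long.

B: How far has that bond come?

A: The same structure carries a bond order of 0.37 for C6-C2, and the product shows C6-C2 at 1.57 Å at the path's product end.

B: What of the alkene and the diene?

A: Their carbon-carbon bonds carry a bond order of 1.38 for C8-C6 at the saddle and a bond order of 1.41 for C2-C4. Next to them come a bond order of 1.38 for C4-C5 and a bond order of 1.52 for C5-C1.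

B: And the other forming bond?

A: The calculation assigns it a bond order of 0.20 for C8-C1, and the product shows C8-C1 measuring 1.58 Å in the path's last minimum. Its length at the saddle point comes out as C8-C1 at 2.43 Å at the saddle point. The guess of 2.50 Å for C8-C1 proved 0.07 Å too long. The drawing leaves out a hydrogen bond from a hydrogen on nitrogen of the diphenylsquaramide to a carbonyl oxygen (two bonds from C8), present at all three points. A hydrogen bond that is not drawn joins another hydrogen on nitrogen of the diphenylsquaramide to a carbonyl oxygen (two bonds from C8) at all three points. The carbonyl group on the alkene lies away from the diene (exo), and the other approach is not told here.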